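Notes to self on this step. The forecaster could see the structures, the bonds that change, the level and the medium, and what was asked. It could see no number of the calculation.

The reaction as drawn: `[O-:8][c:5]1c(c2occ(-c3ccc(OC)c(c3)Br)c(=O)c2cc1)Br.[CH3:7][Cl:1]>>COc1c(Br)cc(-c2coc3c(c2=O)cc[c:5]([O:8][CH3:7])c3Br)cc1.[Cl-:1]`.

What happens here is a halide displacement at carbon by an aryloxide.

Reading the drawing: the substrate carries its formal negative charge on O8, which sits on ring carbon C5. A bromine stands on the ring carbon next to C5. The chloromethane has C7 bonded to Cl1. O8-C7 forms and C7-Cl1 breaks, and the product has a methyl group on O8.

The forecaster pictured O8 attacking C7 from the side opposite chloride. It reasoned that this oxide would be a poor nucleophile for an anion. The forecaster argued that its charge was spread from O8 into the ring and on to the ring carbonyl. It thought the bromine next to C5 would stabilize that charge further. The forecaster reasoned that the oxide would give up much of this stabilization at the saddle point. It expected the transition state to lie above the isolated molecules in electronic energy, and it reasoned that joining two species into one would add a further free-energy cost. For the geometry, the forecaster reasoned that a weak, stabilized nucleophile and a good leaving group should give a fairly central transition state. It guessed one length for O8-C7 and one for C7-Cl1 from that.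

Now the calculation.

Both energies and geometries were computed with the neural network potential OrbMol v2.

For the energies, gas-phase free energy (298 K and 1 atm, Grimme's treatment of low modes) is meant, counted from the separated molecules, unless said otherwise.

The height of the climb comes first: this step has a barrier of 23.7 kcal/mol. A single initial conformer stands behind the barrier.

The blind guess of 19.0 kcal/mol for the barrier ended up 4.7 kcal/mol too low.

The step also carries a reaction energy that comes to 15.2 kcal/mol between the separate, relaxed molecules of the two sides.

On to the bonds. Here, GFN2-xTB supplied charges and Wiberg bond orders.

The two bonds at C7 come out as O8-C7 with a bond order of 0.40 in the transition state and C7-Cl1 with a bond order of 0.49. On the ring side stands C5-O8 with a bond order of 1.39. The arrangement around C7 has an angle O8-C7-Cl1 of 177° in the transition state.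

Lengths next, with the finished bond as reference: O8-C7 at 1.44 Å at the path's product end. Against that stands O8-C7 at 1.94 Å at the saddle.

The forecast of 1.96 Å for O8-C7 turned out 0.02 Å too long.

The intact chloromethane gives the reference on the leaving side, C7-Cl1 at 1.81 Å at the start of the path. Set beside it is C7-Cl1 at 2.29 Å in the transition state.

The guess of 2.17 Å for C7-Cl1 was 0.12 Å too short. The potential approximates ωB97M-V with def2-TZVPD. The uphill reaction energy belongs to the gas phase, where nothing solvates the small halide ion; in a polar solvent such an alkylation as a rule runs downhill.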